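A: `C[C:8](C)([O:10]N)[NH:7][CH:6]=O>>C[C:8](C)=[NH:7].N[O:10][CH:6]=O` and `N[CH:4]([CH3:3])[CH:2](O)[CH:9]=[CH2:11]>>O/[CH:2]=[CH:9]\[CH3:11].N[CH:4]=[CH2:3]`: the first reaction and the second reaction, each starting from a single molecule.

B: Take the aminooxy compound, and say what sits on C8.

A: The molecule that goes in is `C[C:8](C)([O:10]N)[NH:7][CH:6]=O`. C8 is a carbon with four substituents. Two of them are methyl groups. The third is N7, the nitrogen of a formamide group, which carries one hydrogen and the formyl carbon C6. The fourth is O10, the oxygen of an aminooxy group, whose other neighbour is an amino nitrogen.

B: C6 and O10 are unconnected at the start, with N7 and C8 between them.

A: Yes, and those four atoms are the ones that react. C6-O10 forms. N7-C6 breaks, and C8-O10 breaks. C8-N7 rises to a double bond. At the saddle point C6, N7, C8 and O10 form a ring of four atoms.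

B: Then the formyl group leaves N7 and ends on O10, with its own hydrogen and its carbonyl oxygen untouched.

A: Yes. What comes out is `C[C:8](C)=[NH:7]`, an imine in which C8 keeps both methyl groups and N7 keeps its hydrogen, and `N[O:10][CH:6]=O`, a formate ester of the aminooxy oxygen O10. The carbon-nitrogen double bond and the ester link at C6 are there at the end; the amide link and the carbon with four substituents are gone. Every bond to hydrogen of the starting molecule is found again in one product or the other. The level is ωB97M-V/def2-TZVP on geometries from B3LYP-D3(BJ)/def2-SVP in the gas phase throughout; each barrier is counted from the minimum at the reactant end of the path. Zero-point and thermal terms come from a frequency calculation at B3LYP-D3(BJ)/def2-SVP, at 298.15 K. For the first reaction, in kcal/mol: 56.1 in electronic energy, 53.5 with zero-point energy, 53.8 as an enthalpy, 52.8 as a free energy (harmonic, 1 atm), 52.9 as a free energy (low modes after Grimme, 1 M).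

B: Now the amino alcohol, beginning at C2.

A: What goes in is `N[CH:4]([CH3:3])[CH:2](O)[CH:9]=[CH2:11]`. C2 carries a hydroxyl group, one hydrogen, and a vinyl group made of C9 and the methylene end C11. Its remaining neighbour is C4, which carries an amino group, one hydrogen, and the methyl carbon C3. H3 is one of the three hydrogens on C3.

B: H3 and C11 stand at the two ends of a chain that runs C3, C4, C2, C9.

A: And that chain bends round on itself at the saddle point, where the reacting atoms form a ring of six atoms. C11-H3 forms. C3-H3 breaks, and C2-C4 breaks. C4-C3 rises to a double bond, C2-C9 rises to a double bond, and C9-C11 drops to a single bond.

B: The hydroxyl group stays on C2 and the amino group on C4, then.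

A: Yes. The products are `O/[CH:2]=[CH:9]\[CH3:11]`, an enol whose new methyl group is C11 with the former H3 on it, and `N[CH:4]=[CH2:3]`, an enamine whose methylene end is the former methyl carbon C3. Two carbon-carbon double bonds are there at the end that were absent at the start, and the vinyl double bond of the start is gone. The barrier of the second reaction, kind by kind, in kcal/mol: 57.3 (electronic energy), 52.7 (with zero-point energy), 52.6 (enthalpy), 52.8 (free energy, harmonic, 1 atm), 52.8 (free energy, low modes after Grimme, 1 M).

B: One molecule goes in, for the aminooxy compound and for the amino alcohol alike.

A: Moving the standard state from 1 atm to 1 M leaves both free-energy barriers as they are: in each reaction one species goes in and one saddle point comes out. The low modes' treatment after Grimme moves the first reaction's barrier by +0.1 and the second's by 0.0 kcal/mol in the last step, apart from the standard state.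

B: Compare the groups that move.

A: In the first reaction a formyl group, a carbon with its oxygen and its hydrogen, passes from nitrogen to oxygen within a ring of four reacting atoms. In the second reaction a lone hydrogen passes from carbon to carbon within a ring of six reacting atoms. The first reaction breaks a carbon-nitrogen and a carbon-oxygen bond and ends with one new double bond; the second breaks a carbon-hydrogen and a carbon-carbon bond, ends with two new double bonds and gives up an old one. Alike is the outline, one molecule cut into two fragments, and each starting molecule carries an amino group that takes no part. Sorting the changing bonds by the atoms at their ends, one or more of the bonds that form or break in the second reaction end at a hydrogen atom, in the first reaction none does; both start from one molecule and end as more than one.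

B: Set the formyl group's move and the methyl hydrogen's move each among its own kind.

A: For the formyl transfer, among the 2,894 reactions from one molecule with no hydrogen among the atoms whose bonds form or break, whose changing bonds close a ring of four, the zero-point step has a median of -1.9 and its first and last tenth at -3.3 and -0.8 kcal/mol: the first reaction's, -2.6 kcal/mol, lies between these two tenths. On the side of the hydrogen transfer, the second reaction's zero-point step, -4.6 kcal/mol, lies between the first and the last tenth of the 830 reactions from one molecule, where a hydrogen goes from carbon to carbon: median -3.7, first and last tenth -5.2 and -2.7 kcal/mol. Formyl transfer against hydrogen transfer, adding zero-point energy moves the second reaction's barrier by -4.6 and the first reaction's by -2.6 kcal/mol: the second reaction's step is the lower by 2.0 kcal/mol.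

B: Count the bonds to hydrogen off the drawings: ten in the aminooxy formamide, eleven in the amino alcohol.

A: In the calculation, above 2,500 cm-1 the first reaction has ten modes in the reactant and ten at the saddle point, the second eleven and ten; in both the first count equals the number of bonds to hydrogen atoms.

B: C3-H3 is the bond to hydrogen that breaks in the amino alcohol.

A: Taking the two fragmentations in turn, the modes above 2,500 cm-1 move the first reaction's barrier by -0.3 and the second's by -3.7 kcal/mol: the second reaction's part is the lower by 3.4 kcal/mol; all other modes together move the first's by -2.3 and the second's by -0.9 kcal/mol. Hydrogen transfer set beside a transfer of carbon, the zero-point step is the lower where a hydrogen is among the atoms whose bonds form or break, as in 78 of 100 pairs of this kind. The modes above 2,500 cm-1 are the stretches of the bonds to hydrogen; in the second reaction the hydrogen whose bond breaks has no such stretch at the saddle point, and that stretch's zero-point energy comes off the barrier.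

B: Return to the formyl group and the methyl hydrogen, each reaction whole.

A: Between the formyl shift and the hydrogen shift, the second reaction's barrier is the higher by 1.2 kcal/mol in electronic energy; in free energy (low modes after Grimme, 1 M) no more than 1.0 kcal/mol lies between the two.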